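Picture the forecaster with nothing but two drawings. The forecaster thought at once of a carbon group that would shift from one end of a double bond to the other and would shrink the ring.

Let us read the drawings ourselves. The reactant is `ON1C[CH2:6][CH:4]=[N:2]1`, a ring of five atoms. The product is `[H]/[C-:4]=[N+:2]1/N(O)C[CH2:6]1`, a ring of four atoms in which N2 bears a formal positive charge and C4 a formal negative charge. Which bonds change? C6-N2 forms. C6-C4 breaks. The three reacting atoms, C6, C4 and N2, make a ring of three atoms at the transition state.

What did the forecaster make of the product? The forecaster reasoned that the contracted ring would cost energy. It reasoned that the separated formal charges would cost energy as well. The forecaster judged that C4 would be left as a divalent carbon without its substituent, and, mistakenly, that nothing nearby would help much: in fact the neighbouring N2 strongly stabilises that carbon by π donation. The forecaster concluded that the product should lie high above the reactant, and that the barrier should be very large.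

And the look of the transition state? The forecaster argued that a saddle point before so costly a product should look like that product. It expected the bond from C6 to C4 to be stretched a good deal. It expected the bond from C6 to N2 to be substantially made, though it should still be longer than an ordinary single bond. The forecaster pictured C6 as a bridge over both atoms.

Now to the geometry that the calculation gives. The saddle point shows 1.85 Å for C6-N2 and 2.01 Å for C6-C4 at the transition state. How strong are these two contacts? A word on definitions: charges are IAO charges and bond orders are Wiberg bond orders in the IAO basis, at B3LYP-D3(BJ)/def2-SVP on the data set's geometries. The calculation gives a bond order of 0.52 for C6-N2 at the transition state and a bond order of 0.46 for C6-C4. On how far each has come: C6-N2 stands at 56% of its change in bond order, and C6-C4 stands at 60% of its change in bond order. For the pair, the two forming and breaking bonds have made 58% of their change in bond order on average. The charges on the three ring atoms come out as C4 with a charge of -0.22 e, C6 with a charge of -0.18 e and N2 with a charge of -0.12 e.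

You will want the energies next, and you need the convention for them: unless something else is named, an energy here is an electronic energy at B3LYP-D3/TZVP in the gas phase, and a barrier is counted from the reactant as the data set optimised it on its own. The energies are the RGD1 data set's own, at B3LYP-D3/TZVP; the set assigned the saddle point to this reaction with a trained classifier and reports no path followed from it at a DFT level; bond orders and charges are ours, at B3LYP-D3(BJ)/def2-SVP on the data set's geometries. How high is the climb? The calculation gives a 111.3 kcal/mol barrier in electronic energy at B3LYP-D3/TZVP in the gas phase (above the reactant as the data set optimised it on its own). Where does the product stand? The calculation gives a reaction energy of 59.6 kcal/mol in electronic energy at B3LYP-D3/TZVP in the gas phase (between the molecules of the two sides, each as the data set optimised it on its own). For the way back it gives a 51.8 kcal/mol reverse barrier in electronic energy at B3LYP-D3/TZVP in the gas phase (above the product as the data set optimised it on its own).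

Now take the guesses one by one. On the forming bond: the blind forecast of 1.85 Å for C6-N2 at the transition state came out exactly right, which counts as a hit. On the breaking bond: the forecast of 2.05 Å for C6-C4 came out 0.04 Å too long, which counts as a hit. On the character of the saddle point: the blind forecast that the transition state would be late does not hold: the saddle point is central. On the height of the climb: the blind forecast of 75.0 kcal/mol for the barrier in electronic energy at B3LYP-D3/TZVP in the gas phase (above the reactant as the data set optimised it on its own) came out 36.3 kcal/mol too low.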